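The ring of atoms in which the bonds change is built from two molecules, as this drawing has it: `[CH2:5]=[S+:9][O-:8].C[C:1]#[C:6]C(F)(F)F>>C[C:1]1=[C:6](C(F)(F)F)[CH2:5][S:9][O:8]1`. As drawn, from left to right, this step is a 1,3-dipolar cycloaddition of a sulfine (a thiocarbonyl oxide) to an alkyne. The sulfine, `[CH2:5]=[S+:9][O-:8]`, brings three ring atoms in a chain: the methylene carbon C5, the sulfur S9 and the oxygen O8. C5 is double-bonded to S9, S9 carries a formal positive charge and O8 carries a formal negative charge. The alkyne, `C[C:1]#[C:6]C(F)(F)F`, brings the other two ring atoms, the triple-bonded carbons C1 and C6. C1 bears a methyl group and C6 bears a trifluoromethyl group. The product, `C[C:1]1=[C:6](C(F)(F)F)[CH2:5][S:9][O:8]1`, is one neutral molecule with a five-membered ring holding three carbons, one sulfur and one oxygen. Two bonds form. The new bond C5-C6 joins the methylene carbon of the sulfine to the alkyne carbon with the trifluoromethyl group, and the new bond O8-C1 joins the oxygen to the alkyne carbon with the methyl group. As drawn, no bond is lost outright. C5-S9 drops to a single bond, and C1-C6 drops to a double bond. The formal charges on S9 and O8 are gone on the product side. The geometries, the harmonic frequencies and the energies all come from one level, B3LYP-D3(BJ)/def2-SVP in the gas phase; the class is one in which two molecules become one; for both reaction energies the reactant side's energy is taken off the product side's: a difference between the separate, relaxed molecules of the two sides. In electronic energy the reaction energy is -70.4 kcal/mol, with zero-point energy -65.8 kcal/mol: this step's correction comes to +4.6 kcal/mol. The correction is a change in zero-point energy, the energy that every vibration keeps even at absolute zero: two molecules end as one, so free motion has turned into further vibrations, and the product side holds more zero-point energy. Class aside, over 22,029 computed steps in which two molecules become one, none larger than 28 non-hydrogen atoms, the median of the corrections is +4.5 kcal/mol and four in five fall between +3.4 kcal/mol and +5.6 kcal/mol; for a step whose class is not counted, that gives: electronic reaction energy plus 4.5 kcal/mol, margin 1.1 kcal/mol. That count is mostly of cycloadditions, though, and a whole class of any kind can lie outside its margin. Set apart as this class, 679 counted steps show a median correction of +4.3 kcal/mol, with +3.8 kcal/mol to +4.8 kcal/mol for four in five; this step's own correction lies inside that range. With the class known, add 4.3 kcal/mol to a further step's electronic reaction energy to get the one with zero-point energy, with a margin of 0.5 kcal/mol, as far as that range reaches from the median; both margins are on the correction between the two kinds of energy, neither on the level's own error. The coarser rule, worked on this step, gives -65.9 kcal/mol where the calculation has -65.8 kcal/mol: 0.1 kcal/mol apart, inside the coarser rule's margin of 1.1 kcal/mol. Worked with the class's median, -70.4 kcal/mol plus 4.3 kcal/mol comes to -66.1 kcal/mol, 0.3 kcal/mol from the computed -65.8 kcal/mol, inside the class's margin of 0.5 kcal/mol; here the coarser rule comes nearer. Oxidised sulfur needs a larger basis than def2-SVP. With the geometries unchanged, a better level, ωB97M-V/def2-TZVP, gives this step an electronic reaction energy of -57.7 kcal/mol.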